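`C=C/[CH:8]=[N+:6](/C)[O-:3].C[C:4](C)=[N:9]C(F)(F)F`

The ring in which the bonds change holds five atoms, C8, N6 and O3 of the nitrone and C4 and N9 of the imine, in the reaction `C=C/[CH:8]=[N+:6](/C)[O-:3].C[C:4](C)=[N:9]C(F)(F)F>>C=C[C@H:8]1[N:6](C)[O:3][C:4](C)(C)[N:9]1C(F)(F)F`. The step drawn here, read from left to right, is a 1,3-dipolar cycloaddition of a nitrone to an imine. C8-N9 and O3-C4 form as new bonds in the same step. C8-N6 drops to a single bond, and N9-C4 drops to a single bond. The formal charges drawn on N6 and O3 disappear. The saddle point of this step is the endo one.

How high is its barrier? From which starting point is that barrier counted, and how far does the figure move with the level of theory and the medium?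

An energy needs a convention: energies are given in electronic energy at ωB97M-V/def2-TZVP//B3LYP-D3(BJ)/def2-SVP in the gas phase and a barrier is counted from the separated molecules, unless something else is named. On that footing, the calculation finds an 8.9 kcal/mol barrier at ωB97M-V/def2-TZVP//B3LYP-D3(BJ)/def2-SVP in the gas phase, in electronic energy, above the separated molecules.

The two partners also form a complex, the minimum at the reactant end of the path. The same saddle point carries a second figure, an 18.2 kcal/mol barrier at ωB97M-V/def2-TZVP//B3LYP-D3(BJ)/def2-SVP in the gas phase, in electronic energy, above the complex of the two partners. How far apart do the two starting points lie? Counted from the complex of the two partners the barrier in electronic energy at B3LYP-D3(BJ)/def2-SVP in the gas phase is 12.0 kcal/mol higher than counted from the separated molecules. Keep basis-set superposition in mind: with a double-zeta basis, partners that sit close use each other's basis functions, so the complex and the saddle point both come out a few kcal/mol too low relative to the separated molecules.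

The next thing to vary is the level of theory, with the geometries left untouched. One set of structures, the saddle point and the minima on both sides as optimised at B3LYP-D3(BJ)/def2-SVP, gives a barrier in electronic energy above the separated molecules in the gas phase of 6.4 kcal/mol at B3LYP-D3(BJ)/def2-SVP, 4.9 kcal/mol at PBE0-D3(BJ)/def2-SVP, 13.5 kcal/mol at ωB97X-D/def2-TZVP and 8.9 kcal/mol at ωB97M-V/def2-TZVP. Each shift can also be read against the level of the geometry itself. With B3LYP-D3(BJ)/def2-SVP as the reference, PBE0-D3(BJ)/def2-SVP//B3LYP-D3(BJ)/def2-SVP gives a barrier, counted from the separated molecules, that is 1.5 kcal/mol lower, in electronic energy in the gas phase. In the same comparison, with B3LYP-D3(BJ)/def2-SVP as the reference, ωB97X-D/def2-TZVP//B3LYP-D3(BJ)/def2-SVP gives a barrier, counted from the separated molecules, that is 7.1 kcal/mol higher, in electronic energy in the gas phase.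

Two solvents, each under two continuum models, remain to be considered. For the first solvent, at B3LYP-D3(BJ)/def2-SVP, in electronic energy, a conductor-like polarizable continuum model of acetonitrile in place of the gas phase raises the barrier, counted from the separated molecules, by 4.3 kcal/mol. The second model of that solvent gives a further figure: at B3LYP-D3(BJ)/def2-SVP, in electronic energy, the SMD (solvation model based on density) continuum model of acetonitrile in place of the gas phase raises the barrier, counted from the separated molecules, by 3.6 kcal/mol. For the other solvent, at B3LYP-D3(BJ)/def2-SVP, in electronic energy, a conductor-like polarizable continuum model of toluene in place of the gas phase raises the barrier, counted from the separated molecules, by 2.3 kcal/mol. Its second model completes the set: at B3LYP-D3(BJ)/def2-SVP, in electronic energy, the SMD (solvation model based on density) continuum model of toluene in place of the gas phase raises the barrier, counted from the separated molecules, by 2.4 kcal/mol.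

Where does the step lead? The product is `C=C[C@H:8]1[N:6](C)[O:3][C:4](C)(C)[N:9]1C(F)(F)F`, a ring of five atoms in which C8 is joined to N9 and O3 is joined to C4. The step ends with a -5.3 kcal/mol reaction energy at B3LYP-D3(BJ)/def2-SVP in the gas phase, in electronic energy, between the minima at the two ends of the path. The other figure for it is a -11.9 kcal/mol reaction energy at ωB97M-V/def2-TZVP//B3LYP-D3(BJ)/def2-SVP in the gas phase, in electronic energy, between the minima at the two ends of the path.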